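I have one step in front of me: `[C@H]12[C@@](CCCC2(C)C)(C)[C@H](C(=CC1)/C=C/[CH:8]=[CH:9]/C(OC)=O)C=O.C1[CH:6]=[CH:4][CH:2]=[CH:1]1>>C1[C@@H:1]2[C@@H:8](/C=C/C3=CC[C@@H]4[C@@](CCCC4(C)C)(C)[C@H]3C=O)[C@@H:9]([C@H:6]1[CH:4]=[CH:2]2)C(=O)OC`. The forecaster thought of the cyclopentadiene as the four-carbon partner and of C8-C9 as the two-carbon partner. The forecaster was given the structures, the changing bonds, the method and the questions, but no number. This is a Diels-Alder reaction.

I read the drawing for myself now. C9 carries the ester group. C8 carries the alkenyl chain, and that chain runs on to the two fused rings with the aldehyde group. In the product, C8-C1 and C9-C6 are new bonds. C9-C8 becomes a single bond. C1-C2 and C4-C6 drop to single bonds, and C2-C4 becomes a double bond. I commit to that map.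

Next comes the barrier. The forecaster reasoned that a single ester group would activate the alkene only in part. The extended conjugation should lower the acceptor orbital somewhat. That conjugation should also give ground-state stabilization that would be partly lost at the transition state. The group on C8 should raise the barrier slightly. The forecaster argued that dispersion between the bound partners would add to the barrier.

Then come the two new bonds. The forecaster reasoned that the ester group would polarize the double bond and make C8 the more electrophilic end. Attack at C8 should place developing negative charge on C9, next to the ester group. The alkenyl group on C8 should offset this in part, but the direction should persist. The forecaster concluded that C8-C1 should be the shorter new bond at the saddle point.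

Now I turn to the calculation. The origin of both geometries and energies is a neural network potential, OrbMol v2. The potential stands in for ωB97M-V with def2-TZVPD. Energies and geometries both carry a correction from a small network taught on like steps at the potential's target DFT level. The scale is gas-phase electronic energy, from the complex of both partners. This step carries a barrier of 21.2 kcal/mol. The blind guess of 17.0 kcal/mol for the barrier ended up 4.2 kcal/mol too low. On the product side I note a reaction energy that comes to -19.5 kcal/mol between the two end minima. The start is one located arrangement of the partners, in one conformer, which need not be the lowest.

I go to the saddle point. GFN2-xTB gave both the charges and the Wiberg bond orders. The new bonds show C8-C1 with a bond order of 0.34 at the saddle and C9-C6 with a bond order of 0.32. The old double bond of the chain shows C9-C8 with a bond order of 1.39. Around the cyclopentadiene ring I read C1-C2 with a bond order of 1.43, C2-C4 with a bond order of 1.42 and C4-C6 with a bond order of 1.45.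

Distances are my last question. The product has a C8-C1 distance of 1.56 Å in the path's last minimum and a C9-C6 distance of 1.57 Å at the end of the path. On the C8 side, the saddle point has C8-C1 of length 2.15 Å at the saddle point. The forecast of 2.15 Å for C8-C1 turned out right to the printed digit. On the C9 side, I find C9-C6 at 2.21 Å at the saddle. The guess of 2.42 Å for C9-C6 came out 0.21 Å too long. The carbonyl group on the alkene lies away from the diene (exo), and the other approach is not told here.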